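`CS[C:4](=[S:6])[O:8][C@H:2](C=O)[CH:1](C)C`

Which bonds have to be made and broken here? Find H1-S6, H1-C1 and C2-O8 in the drawing: `CS[C:4](=[S:6])[O:8][C@H:2](C=O)[CH:1](C)C>>CS[C:4]([SH:6])=[O:8].C[C:1](C)=[CH:2]C=O`. The step drawn here, read from left to right, is a Chugaev elimination.

What do you have on the left? One molecule, a xanthate ester. Its C4 carries a methylthio group, a double bond to S6 and a single bond to O8, and O8 is joined to C2. What sits on C2? One hydrogen, a formyl group and C1, and C2 is drawn as a stereocentre. C1 bears two methyl groups and H1.

And on the right? Two separate molecules. One is an unsaturated aldehyde, `CC(C)=CC=O`, with its carbon-carbon double bond right next to the carbonyl group. The other is a thiol, `CS[C:4](=[O:8])[SH:6]`, built around C4.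

Now follow the atoms. H1 passes from C1 to S6: H1-S6 forms and H1-C1 breaks. C2-O8 breaks as well, and that cut parts the two product molecules. Where do the freed valences go? C1-C2 rises to a double bond, O8-C4 rises to a double bond, and C4-S6 drops to a single bond.

Both levels are run on one set of geometries, from B3LYP-D3(BJ)/def2-SVP; electronic energies in the gas phase are used throughout; by reaction energy is meant the difference between the separate, relaxed molecules of the two sides. This step's reaction energy is -0.9 kcal/mol at B3LYP/def2-SVP and 6.1 kcal/mol at B3LYP-D3(BJ)/def2-SVP; the shift is +7.0 kcal/mol; the reaction energy's sign turns between the two levels. In this class, with 224 steps counted, the median shift is +7.8 kcal/mol, with eight of ten between +5.5 kcal/mol and +10.0 kcal/mol; this step, one of those counted, lies inside that span. On a further step of the class, add 7.8 kcal/mol to its reaction energy at B3LYP/def2-SVP to estimate the one at B3LYP-D3(BJ)/def2-SVP, allowing 2.3 kcal/mol, as far as that span reaches from the median; what the margin covers is the shift's spread among the counted steps, not the error of either level. Worked on this step, -0.9 kcal/mol plus 7.8 kcal/mol makes 6.9 kcal/mol; the value computed at B3LYP-D3(BJ)/def2-SVP is 6.1 kcal/mol; the difference, 0.8 kcal/mol, is inside the margin; without the median shift the two values lie 7.0 kcal/mol apart.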